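Take the reaction as drawn, `[Cl:4][C:2][Cl:8].O=C1CCC[CH:9]=[C:1]1F>>O=C1CCC[C@@H:9]2[C@:2]([Cl:4])([Cl:8])[C@:1]12F`, and start with what sits on or next to the reacting atoms. On the left you have two partners. The partner `[Cl:4][C:2][Cl:8]` is dichlorocarbene: its carbon, C2, carries the two chlorines, Cl4 and Cl8, and nothing else. The other partner, `O=C1CCC[CH:9]=[C:1]1F`, is a six-membered cyclic ketone with a fluorine on its alkene. What does each end of that double bond carry? C1 bears the fluorine and is bonded directly to the carbonyl carbon. C9 bears one hydrogen and is bonded to a ring methylene. From there, three methylene groups in a row lead round to the carbonyl carbon, and that closes the ring. You can see at once that the two alkene carbons carry different groups: fluorine and a carbonyl group on C1, hydrogen and a methylene on C9.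

The step drawn here, read from left to right, is an addition of a singlet carbene to an alkene (cyclopropanation).

Now, which bonds change? Two bonds form, C2-C9 and C2-C1, and both start from the carbon of the dichlorocarbene. C9-C1 drops to a single bond. Does the drawing show any bond breaking? It shows none. Both chlorines stay on C2, the fluorine stays on C1, and the carbonyl group stays as it was.

Next, read the right-hand side, `O=C1CCC[C@@H]2C(Cl)(Cl)[C@]12F`, and follow each reacting atom across the arrow. C2 starts with two neighbours and ends with four: Cl4, Cl8, C9 and C1. C1 ends with the fluorine, the carbonyl carbon, C9 and C2. C9 ends with its hydrogen, the ring methylene, C1 and C2. How many rings does the product have? It has two: the six-membered ring of the ketone remains, and a new three-membered ring shares one edge with it. The atoms of the new ring are C9, C1 and C2. The two chlorines on C2 and the fluorine on C1 now sit on neighbouring ring atoms, with the carbonyl carbon still bonded to C1. The three methylene groups are drawn just as they were on the left.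

A bond's progress is the share made of its change in Wiberg bond order from end to end of the path; the energies, electronic, in the gas phase, at B3LYP-D3(BJ)/def2-SVP, count from the complex of the two partners. The barrier comes to 1.1 kcal/mol, the reaction energy to -54.2 kcal/mol. The saddle point has C2-C9 at 2.24 Å (bond order 0.28) and C2-C1 at 2.71 Å (bond order 0.17). The 40 steps of its class, computed alike, have a median of 34% for how far the two forming bonds have come at the saddle point, and eight of ten lie between 24% and 38%; here it is 20% on the mean: this step lies under the lower end of that span. These steps split at their median reaction energy, -47.4 kcal/mol: the more downhill half has its saddle points at a median of 36%, the other half at 32%: 4 points apart, the more downhill half the further along, but step by step the tie runs the other way (a correlation of +0.31 between reaction energy and progress): in this class the two halves do not part clearly; this step is of the more downhill half. Beside two other classes computed alike, from the most downhill on, each with its median reaction energy and the median of how far the bonds have come at its saddle points: this step's class, 40 steps: -47.4 kcal/mol, 34%; a haloboration of an alkyne, boron and the halogen adding to one side over four centres, 35 steps: -12.2 kcal/mol, 41%; an addition of a carboxylic acid to a carbodiimide over a ring of six, giving the O-acylisourea, 47 steps: -5.9 kcal/mol, 48%. Eight of ten or more of the steps of this step's class keep within 10 points of its median; allow for as much on a next step of the class.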